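Bonds to make and break in `Fc1cc(F)cc(-[c:4]2nc[cH:3][n:1][n:5]2)c1.FC(F)C[C:9]#[CH:6]>>Fc1cc(F)cc(-[c:4]2nc[cH:3][cH:6][c:9]2CC(F)F)c1.[N:1]#[N:5]`: C4-C9 and C3-C6 form, C4-N5 and N1-C3 break. The ring of `Fc1cc(F)cc(-[c:4]2nc[cH:3][n:1][n:5]2)c1` is six-membered. Its C4 carries the difluorophenyl group, and the alkyne `[CH:6]#[C:9]CC(F)F` has a difluoroethyl chain on C9, with C6 as the terminal carbon. N1 and N5 are neighbours in the ring and leave as `N#N`, while C4, C3, C6 and C9 all end up in the ring of `Fc1cc(F)cc(-c2ncccc2CC(F)F)c1`.

The step drawn here, read from left to right, is a Diels-Alder reaction of a triazine or pyridazine with an alkyne in which dinitrogen leaves in the same kinetic step.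

From the saddle point the path followed at this level leads down to the aromatic ring and dinitrogen and passes the bicyclic adduct's geometry without stopping at a minimum.

Now the open part. How high is the saddle point? Which kind of energy is being quoted, and from which zero does the count start? How far apart do two correct quotes of one saddle point lie?

Baseline for these notes: the setting, unless another is named: electronic energy, ωB97M-V/def2-TZVP//B3LYP-D3(BJ)/def2-SVP, the gas phase, with a barrier measured from the separated molecules. In that setting the calculation gives a 23.0 kcal/mol barrier at ωB97M-V/def2-TZVP//B3LYP-D3(BJ)/def2-SVP in the gas phase, in electronic energy, above the separated molecules.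

Next, the kinds of energy, one rung at a time, with the same saddle point and the same zero. The zero-point rung comes in at a 23.5 kcal/mol barrier at ωB97M-V/def2-TZVP//B3LYP-D3(BJ)/def2-SVP in the gas phase, in electronic energy with zero-point energy, above the separated molecules. The enthalpy rung stands at a 23.1 kcal/mol barrier at ωB97M-V/def2-TZVP//B3LYP-D3(BJ)/def2-SVP in the gas phase, in enthalpy, above the separated molecules. The free-energy rung is a 36.7 kcal/mol barrier at ωB97M-V/def2-TZVP//B3LYP-D3(BJ)/def2-SVP in the gas phase, in free energy (harmonic, 1 atm), above the separated molecules. Written as a shift, going from electronic energy to free energy (harmonic, 1 atm) at B3LYP-D3(BJ)/def2-SVP in the gas phase raises the barrier, counted from the separated molecules, by 13.7 kcal/mol. Changing the treatment of the low modes gives a 37.9 kcal/mol barrier at ωB97M-V/def2-TZVP//B3LYP-D3(BJ)/def2-SVP in the gas phase, in free energy (low modes after Grimme, 1 atm), above the separated molecules.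

One definition to keep straight before the last rungs: the standard state of a free energy is the reference concentration that each dissolved species is taken to have when that free energy is quoted. On the molar reference, the harmonic rung sits at a 34.8 kcal/mol barrier at ωB97M-V/def2-TZVP//B3LYP-D3(BJ)/def2-SVP in the gas phase, in free energy (harmonic, 1 M), above the separated molecules. The low-mode rung there sits at a 36.0 kcal/mol barrier at ωB97M-V/def2-TZVP//B3LYP-D3(BJ)/def2-SVP in the gas phase, in free energy (low modes after Grimme, 1 M), above the separated molecules.

Up to here every count started at the separated molecules. The two partners also form a complex, and that is a zero of its own. Counted from there, the calculation has a 29.4 kcal/mol barrier at ωB97M-V/def2-TZVP//B3LYP-D3(BJ)/def2-SVP in the gas phase, in electronic energy, above the complex of the two partners. The free-energy quote from that complex is a 32.4 kcal/mol barrier at ωB97M-V/def2-TZVP//B3LYP-D3(BJ)/def2-SVP in the gas phase, in free energy (harmonic, 1 atm), above the complex of the two partners.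

Now the gap between the two zeros themselves. Counted from the complex of the two partners the barrier in electronic energy at B3LYP-D3(BJ)/def2-SVP in the gas phase is 8.6 kcal/mol higher than counted from the separated molecules. One caution: in a basis of this size each partner borrows the other's basis functions once the two are close, which lowers the complex and the transition state by a few kcal/mol against the separated molecules (basis-set superposition).

Last question: where does the step lead? The path ends at a -93.8 kcal/mol reaction energy at ωB97M-V/def2-TZVP//B3LYP-D3(BJ)/def2-SVP in the gas phase, in electronic energy, between the minima at the two ends of the path. The second figure is a -90.0 kcal/mol reaction energy at B3LYP-D3(BJ)/def2-SVP in the gas phase, in electronic energy, between the minima at the two ends of the path.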